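`COC(=O)[c:3]1[cH:8][cH:2]o[cH:9]1.FC(F)C[CH:7]=[O:1]`

Notes to self, one step. The ester group sits on C3 of the five-membered ring of `COC(=O)[c:3]1[cH:8][cH:2]o[cH:9]1`, and C3 is bonded to C9, one of the two ring carbons that carry the ring oxygen; the other one, C2, is bonded to C8. In `[O:1]=[CH:7]CC(F)F`, C7 is the aldehyde carbon, double-bonded to O1, and its side chain is a methylene group carrying a difluoromethyl group. The reaction as drawn: `COC(=O)[c:3]1[cH:8][cH:2]o[cH:9]1.FC(F)C[CH:7]=[O:1]>>COC(=O)[C:3]1=[CH:8][C@@H:2]2O[C@H:9]1[C@@H:7](CC(F)F)[O:1]2`. Two bonds form, C9-C7 and C2-O1. C7-O1 drops to a single bond, C3-C8 rises to a double bond, and C9-C3 and C8-C2 drop to single bonds. The step drawn here, read from left to right, is a hetero-Diels-Alder reaction of a diene with a heterodienophile.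

The forecaster reasoned that the five-membered ring would have to surrender its stabilisation, and that a simple aldehyde carbonyl would be a reluctant partner without acid. The ester group on C3 should raise the barrier somewhat. The difluoromethyl group should help slightly by making C7 more electrophilic. The forecaster judged the step intrinsically difficult. The forecaster expected the reaction energy to lie on the downhill side, with the loss of ring stabilisation and of the carbonyl double bond nearly cancelling the gain of the two new bonds.

Now the height of the saddle point. The level is ωB97M-V/def2-TZVP//B3LYP-D3(BJ)/def2-SVP in the gas phase, the energies are given in electronic energy and a barrier is counted from the separated molecules, unless something else is named. For this step the calculation finds a barrier that comes to 24.0 kcal/mol in electronic energy above the separated molecules at ωB97M-V/def2-TZVP//B3LYP-D3(BJ)/def2-SVP in the gas phase. The blind forecast of 30.0 kcal/mol for the barrier in electronic energy above the separated molecules at ωB97M-V/def2-TZVP//B3LYP-D3(BJ)/def2-SVP in the gas phase lies 6.0 kcal/mol over the calculated value.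

The count can begin at a second place. From there the calculation reports a barrier that comes to 31.3 kcal/mol in electronic energy above the complex of the two partners at ωB97M-V/def2-TZVP//B3LYP-D3(BJ)/def2-SVP in the gas phase. Same two zeros, now on the level of the geometry. Counted from the complex of the two partners the barrier in electronic energy at B3LYP-D3(BJ)/def2-SVP in the gas phase is 10.2 kcal/mol higher than counted from the separated molecules. The depth of the complex is no sharp number here: in a double-zeta basis close partners borrow each other's basis functions, and that lowers both the complex and the transition state by a few kcal/mol against the separated molecules.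

Next comes the level of theory, with the structures kept. Level after level on the same structures (the saddle point and the minima on both sides, from B3LYP-D3(BJ)/def2-SVP), the barrier in electronic energy above the separated molecules in the gas phase reads 21.9 kcal/mol at B3LYP-D3(BJ)/def2-SVP, 24.0 kcal/mol at M06-2X/6-311+G(d,p), 25.4 kcal/mol at M06-2X/def2-TZVP, 20.5 kcal/mol at PBE0-D3(BJ)/def2-TZVP and 24.0 kcal/mol at ωB97M-V/def2-TZVP. Each of these can also be written as a shift. With B3LYP-D3(BJ)/def2-SVP as the reference, M06-2X/6-311+G(d,p)//B3LYP-D3(BJ)/def2-SVP gives a barrier, counted from the separated molecules, that is 2.1 kcal/mol higher, in electronic energy in the gas phase. Likewise, with B3LYP-D3(BJ)/def2-SVP as the reference, M06-2X/def2-TZVP//B3LYP-D3(BJ)/def2-SVP gives a barrier, counted from the separated molecules, that is 3.5 kcal/mol higher, in electronic energy in the gas phase. And with B3LYP-D3(BJ)/def2-SVP as the reference, PBE0-D3(BJ)/def2-TZVP//B3LYP-D3(BJ)/def2-SVP gives a barrier, counted from the separated molecules, that is 1.4 kcal/mol lower, in electronic energy in the gas phase.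

Continuum media come last, all on the level of the geometry. Going from the gas phase to a conductor-like polarizable continuum model of acetonitrile at B3LYP-D3(BJ)/def2-SVP, in electronic energy, raises the barrier, counted from the separated molecules, by 1.3 kcal/mol. Then, going from the gas phase to the SMD (solvation model based on density) continuum model of acetonitrile at B3LYP-D3(BJ)/def2-SVP, in electronic energy, moves the barrier, counted from the separated molecules, by 0.7 kcal/mol: the two values count as about the same. In the other medium, going from the gas phase to a conductor-like polarizable continuum model of toluene at B3LYP-D3(BJ)/def2-SVP, in electronic energy, moves the barrier, counted from the separated molecules, by 0.6 kcal/mol: the two values count as about the same. And going from the gas phase to the SMD (solvation model based on density) continuum model of toluene at B3LYP-D3(BJ)/def2-SVP, in electronic energy, moves the barrier, counted from the separated molecules, by 0.4 kcal/mol: the two values count as about the same.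

Where does the step lead? It ends with a reaction energy of -0.9 kcal/mol in electronic energy between the separate, relaxed molecules of the two sides at ωB97M-V/def2-TZVP//B3LYP-D3(BJ)/def2-SVP in the gas phase. The blind forecast of -6.0 kcal/mol for the reaction energy in electronic energy between the separate, relaxed molecules of the two sides at ωB97M-V/def2-TZVP//B3LYP-D3(BJ)/def2-SVP in the gas phase lies 5.1 kcal/mol under the calculated value. The path has a reaction energy of 6.4 kcal/mol in electronic energy between the minima at the two ends of the path at ωB97M-V/def2-TZVP//B3LYP-D3(BJ)/def2-SVP in the gas phase. It also has a reaction energy of 13.2 kcal/mol in electronic energy between the minima at the two ends of the path at B3LYP-D3(BJ)/def2-SVP in the gas phase.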